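Before any number, what can be read off the drawings? The ylide `[CH2-:6]/[N+:4](C)=[CH:9]\[C:5](C)=O` has N4 between two carbons: C6, a bare methylene end, and C9, which carries the acetyl group through C5. Its partner is an alkene, `[CH2:3]=[CH:7]C(F)(F)F` in one reaction and `[CH2:3]=[CH:7][Se]C` in the other. In both alkenes C3 is the bare methylene end, and C7 carries the group that varies, trifluoromethyl or methylseleno. C9-C7 and C6-C3 form in the same step, and C7-C3 and N4-C9 drop to single bonds. The product is drawn with a five-membered ring. The one change therefore stands directly on a reacting atom, C7.

What should such a change do? The forecaster reasoned that C6 would be the nucleophilic end of the ylide, so the partner best able to accept electrons at C3 should have the lower barrier. It expected the trifluoromethyl group to drain density from the double bond and leave C3 open to attack. The methylseleno group should do the opposite and push density from its lone pair toward C3. That would mismatch the polarity of the two partners. Lone-pair repulsion beside the acetyl group should add a further penalty. The forecaster concluded that the trifluoromethyl member would have the lower barrier and that a gap of definite size would separate the two.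

Unless something else is named, an energy here is an electronic energy at ωB97M-V/def2-TZVP on geometries from B3LYP-D3(BJ)/def2-SVP in the gas phase, and a barrier is counted from the separated molecules. On the order of the two members: the blind forecast that the trifluoromethyl member would have the lower barrier holds: the barrier in electronic energy above the separated molecules at ωB97M-V/def2-TZVP//B3LYP-D3(BJ)/def2-SVP in the gas phase for the trifluoromethyl member, -0.2 kcal/mol, is lower than that for the methylseleno member, 2.9 kcal/mol. As for the size of the separation, the blind forecast of 3.0 kcal/mol for the gap by which the trifluoromethyl member would lie below the other, both barriers taken in electronic energy above the separated molecules at ωB97M-V/def2-TZVP//B3LYP-D3(BJ)/def2-SVP in the gas phase, came out 0.1 kcal/mol too small, which counts as a hit. Put as a single difference, the barrier in electronic energy above the separated molecules at ωB97M-V/def2-TZVP//B3LYP-D3(BJ)/def2-SVP in the gas phase of the methylseleno member lies 3.1 kcal/mol above that of the trifluoromethyl member.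

A barrier alone says nothing about the structure at the top, so what has to be looked at there? The trifluoromethyl member has an endo transition state, and the methylseleno member has an endo transition state, each with the acetyl carbonyl group s-cis to the N4-C9 bond. The bond to ask about next is C9-C7, at the carbon that carries the varied group, and then C6-C3, at the other end of the alkene. Bond orders are Wiberg bond orders in the IAO basis, at B3LYP-D3(BJ)/def2-SVP. The two members are about the same in the mean share of their change in bond order that the two forming bonds have made, the share of its change in bond order that C9-C7 has made, the share of its change in bond order that C6-C3 has made and the synchronicity, all at the transition state. And where on the path do these structures stand? The transition state is early in both members.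

Where does the step end? The reaction energy in electronic energy between the separate, relaxed molecules of the two sides at ωB97M-V/def2-TZVP//B3LYP-D3(BJ)/def2-SVP in the gas phase for the trifluoromethyl member, -59.3 kcal/mol, is lower than that for the methylseleno member, -55.3 kcal/mol. One question remains: what do the two barriers look like at the level used for the geometries? The barrier in electronic energy above the separated molecules at B3LYP-D3(BJ)/def2-SVP in the gas phase for the methylseleno member, -1.2 kcal/mol, is higher than that for the trifluoromethyl member, -5.7 kcal/mol.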